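Question: what happens to the bonds in the step `C/[N:7]=[C:9](C)\[C:8](O)=[CH:6]/N>>C[N:7]1[C:9](C)=[C:8](O)[CH:6]1N`, and where does its barrier stand among the steps of its class?

Answer: in the reactant `C/[N:7]=[C:9](C)\[C:8](O)=[CH:6]/N`, N7 carries a methyl group, the neighbouring C9 carries a second methyl group, C8 carries a hydroxy group, and C6 carries an amino group and one hydrogen. The drawn chain runs N7, C9, C8, C6, with a double bond between N7 and C9, a single bond between C9 and C8, and a double bond between C8 and C6. It is open, and N7 and C6 are its two ends. These four atoms are the reacting atoms of the step. By its class are meant the steps of two public data sets, computed anew, that share its pattern of bonds formed, broken and changed in order between the same elements.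

The one bond that forms is C6-N7, between the two ends of the chain, and no bond breaks. C9-N7 drops to a single bond. C8-C6 drops to a single bond. C8-C9 rises to a double bond. No hydrogen changes its place, and the amino nitrogen and the hydroxy oxygen stand outside the bonds that change. At the saddle point the reacting atoms form a ring of four atoms.

The product `C[C:9]1=[C:8](O)[CH:6](N)[N:7]1C` is a ring of four atoms, three carbons and one nitrogen, with one double bond in it. N7 now bears its methyl group and two ring bonds, C6 bears the amino group and its hydrogen, and the double bond joins C9, with its methyl group, to C8, with its hydroxy group.

On geometries from B3LYP-D3(BJ)/def2-SVP throughout: electronic energies in the gas phase, with barriers from the minimum at the reactant end of the path. This step's barrier reads 60.4 kcal/mol at M06-2X/def2-TZVP and 58.1 kcal/mol at ωB97M-V/def2-TZVP, a move by -2.3 kcal/mol. Over 261 steps of the class, computed alike, that change has a median of -1.6 kcal/mol; its middle eight tenths run from -2.2 kcal/mol to -1.2 kcal/mol: this step lies under the lower end of that span. A next step of this class computed alike: its barrier at M06-2X/def2-TZVP plus the class's median, give or take 0.6 kcal/mol, is what to expect at ωB97M-V/def2-TZVP: it held in eight of ten or more of these steps. For this step the sum is 58.8 kcal/mol and the barrier at ωB97M-V/def2-TZVP 58.1 kcal/mol: 0.7 kcal/mol apart, outside the allowance; with nothing added the two barriers lie 2.3 kcal/mol apart; this step is one of the 261 steps counted.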